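Two alkenes are set side by side here. In `[CH2:4]=[CH:7]C(N)=O` the carbamoyl group sits on C7, and C4 at the other end of the double bond carries two hydrogens. In `[CH2:4]=[CH:7]C(F)(F)C(F)(F)F` a pentafluoroethyl group holds the same place on C7. Both meet the same peroxy acid, `[O:5]=[C:8]([O:10][OH:2])C1CC1`, in which O2 is bonded to H2 and to O10. The carbamoyl case is drawn as `NC(=O)[CH:7]=[CH2:4].C1CC1[C:8](=[O:5])[O:10][OH:2]>>NC(=O)[C@@H:7]1[CH2:4][O:2]1.C1CC1[C:8]([OH:5])=[O:10]`. C4-O2 and C7-O2 form, H2-O5 forms, and O2-H2 and O2-O10 break. The group that varies stands directly on C7, an atom that gains a bond.

From the structures one would expect both groups to pull electron density from the double bond. The forecaster reasoned that the pentafluoroethyl group would do so through the bonds alone and would offer the peroxy acid no partner for a contact. It reasoned that an amide hydrogen could reach O5 or O10 at the transition state, and that such a contact would lower the barrier. The forecaster judged that the conjugated amide would deactivate the double bond less than a perfluoroalkyl group. The forecaster expected the carbamoyl member to have the lower barrier, and the forecaster guessed a size for the gap.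

The setting, unless another is named: electronic energy, ωB97M-V/def2-TZVP//B3LYP-D3(BJ)/def2-SVP, the gas phase, with a barrier measured from the separated molecules. On the order of the pair, the blind forecast that the carbamoyl member would have the lower barrier holds: the barrier in electronic energy above the separated molecules at ωB97M-V/def2-TZVP//B3LYP-D3(BJ)/def2-SVP in the gas phase for the carbamoyl member, 26.3 kcal/mol, is lower than that for the pentafluoroethyl member, 29.7 kcal/mol. The blind forecast of 2.0 kcal/mol for the gap by which the carbamoyl member would lie below the other, both barriers taken in electronic energy above the separated molecules at ωB97M-V/def2-TZVP//B3LYP-D3(BJ)/def2-SVP in the gas phase, came out 1.4 kcal/mol too small, which counts as a hit. Between the two members, the barrier in electronic energy above the separated molecules at ωB97M-V/def2-TZVP//B3LYP-D3(BJ)/def2-SVP in the gas phase of the carbamoyl member lies 3.4 kcal/mol below that of the pentafluoroethyl member.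

Turning to the transition states, the bond orders are of Wiberg's kind, in the IAO basis, at B3LYP-D3(BJ)/def2-SVP. The transition state is early in both members, and in that of the carbamoyl member the amide carbonyl group is s-trans to the reacting double bond. Across the pair, the two members are about the same in the mean share of their change in bond order that the several forming and breaking bonds have made, the share of its change in bond order that C4-O2 has made and the share of its change in bond order that O2-O10 has made, all at the transition state.

The bond to ask about next is C7-O2, at the atom that holds the group. In the calculation, the share of its change in bond order that C7-O2 has made at the transition state of the carbamoyl member, 30%, is smaller than that at the transition state of the pentafluoroethyl member, 37%. C4-O2 and C7-O2 are about equally far along at the transition state of the pentafluoroethyl member.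

Then the bonds around H2. The share of its change in bond order that H2-O5 has made at the transition state of the pentafluoroethyl member, 22%, is larger than that at the transition state of the carbamoyl member, 16%. H2-O5 and O2-H2 are about equally far along at the transition state of the carbamoyl member, and at the transition state of the pentafluoroethyl member, H2-O5 and O2-H2 are about equally far along. Set against the new carbon-oxygen bond at C4, C4-O2 is further along than H2-O5 at the transition state of the carbamoyl member, and C4-O2 is further along than H2-O5 at the transition state of the pentafluoroethyl member. For the peroxide bond O2-O10, at the transition state of the carbamoyl member, H2-O5 is less advanced than O2-O10, and at the transition state of the pentafluoroethyl member, H2-O5 is less advanced than O2-O10.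

How evenly do the bonds change? The synchronicity at the transition state of the carbamoyl member, 0.75, is smaller than that at the transition state of the pentafluoroethyl member, 0.81. As for where the step ends, the reaction energy in electronic energy between the separate, relaxed molecules of the two sides at ωB97M-V/def2-TZVP//B3LYP-D3(BJ)/def2-SVP in the gas phase for the pentafluoroethyl member, -47.4 kcal/mol, is higher than that for the carbamoyl member, -50.0 kcal/mol. A second pair of barriers comes from the calculation, and the barrier in electronic energy above the separated molecules at B3LYP-D3(BJ)/def2-SVP in the gas phase for the carbamoyl member, 13.7 kcal/mol, is lower than that for the pentafluoroethyl member, 17.8 kcal/mol.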